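`[H]/N=C1/[CH-:1][N:4](O)[N+:3]1=C`

Student: How high is the barrier for opening this little ring, and how far has N4-N3 stretched at the top?

Let us begin with what a forecaster had in hand before any number existed. It saw the reactant `[H]/N=C1/[CH-:1][N:4](O)[N+:3]1=C`, the product `[H]/N=C(/[CH:1]=[N:4]/O)[N:3]=C`, the list of bonds that change, the method and the medium. It saw no energy, no length and no bond order.

Read the drawing yourself. The reactant is a four-membered ring. C1 carries a formal negative charge and is bonded to N4. N4 bears the hydroxyl group and is bonded to N3. N3 carries a formal positive charge and an exocyclic methylene group. The fourth ring atom is the carbon with the imino group. In the product the ring is open and no formal charge is left. N4-N3 breaks. C1-N4 rises to a double bond.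

The forecaster reasoned that a single bond between two nitrogen atoms should be weak. It thought that the small ring would weaken this bond further. The forecaster pictured the lone pair on the carbanion pushing toward the hydroxyl-bearing nitrogen, while the electrons of the breaking bond would flow to the cationic nitrogen and cancel its charge. It expected the open, neutral, conjugated product to lie well below the closed ring in energy. The forecaster concluded that the barrier should be low. It also expected that the breaking bond would need only some stretching beyond an ordinary single bond between nitrogen atoms, and that the saddle point would come early on the path.

Now to the calculation, geometry before energy. The optimised ring has N4-N3 at 1.45 Å at the reactant end of the path. At the saddle point the same bond appears as N4-N3 at 1.64 Å at the transition state. On that length, the forecast of 1.95 Å for N4-N3 is 0.31 Å longer than the calculated value.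

A word on definitions comes next: bond orders are Wiberg bond orders in the IAO basis and charges are IAO charges, at B3LYP-D3(BJ)/def2-SVP. The stretched bond keeps a bond order of 0.76 for N4-N3 at the transition state, and its neighbour has a bond order of 1.10 for C1-N4. Counted as progress, N4-N3 stands at 21% of its change in bond order, and along the path the bonds change in one stage. The cationic nitrogen carries a charge of 0.08 e on N3 at the reactant end of the path and a charge of 0.02 e on N3 at the transition state. As to where the saddle point lies, the blind forecast that the transition state would be early holds: this is an early transition state.

For the energies one convention applies: what follows is electronic energy at ωB97M-V/def2-TZVP on geometries from B3LYP-D3(BJ)/def2-SVP in the gas phase wherever nothing else is named, with each barrier counted from the minimum at the reactant end of the path. Between ring and open chain the computed path gives a -75.4 kcal/mol reaction energy in electronic energy between the minima at the two ends of the path at ωB97M-V/def2-TZVP//B3LYP-D3(BJ)/def2-SVP in the gas phase. Your question about the height is answered by a barrier in electronic energy above the minimum at the reactant end of the path at ωB97M-V/def2-TZVP//B3LYP-D3(BJ)/def2-SVP in the gas phase that comes to 5.6 kcal/mol. The blind forecast of 10.0 kcal/mol for the barrier in electronic energy above the minimum at the reactant end of the path at ωB97M-V/def2-TZVP//B3LYP-D3(BJ)/def2-SVP in the gas phase lies 4.4 kcal/mol over the calculated value.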